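Notes to self, forecast part first. Seeing `O=C(c1c(c2c(cc(c(c2)F)-n2cc(nn2)C[N:5](C(C)C)CCC[CH2:8][Br:4])n(C2CC2)c1)=O)NO>>c12cc(c(-n3cc(C[N+:5]4([CH2:8]CCC4)C(C)C)nn3)cc1n(C1CC1)cc(c2=O)C(NO)=O)F.[Br-:4]`, the forecaster thought of charge separation, reasoning that a neutral molecule would give a quaternary ammonium cation paired with bromide.

The drawing shows a displacement of bromide by an amine of the same chain, which closes a ring.

Reading the drawing: N5 carries an isopropyl group, a methylene leading to the triazole ring, and a four-carbon chain whose end carbon, C8, holds Br4. N5-C8 forms and C8-Br4 breaks. The product holds a five-membered ring containing one nitrogen, and that nitrogen bears the positive charge.

The forecaster reasoned that in the gas phase the developing charges would get only their mutual attraction within the incipient ion pair. That should make the step hard, and it should push the transition state late. The forecaster argued that substantial charge transfer would be needed before the energy turned over. The five-membered closure should help, with no bimolecular entropy penalty to pay. A fairly electron-rich tertiary amine should help too, and so should a good leaving group on an unhindered primary carbon. The forecaster judged that the isopropyl and triazolylmethyl groups would cost something at N5, and that the triazole ring would slightly reduce its basicity. The short tether should also prevent a perfectly linear attack. The forecaster concluded that these gains and costs would together fix the barrier. The forecaster expected C8-Br4 to be strongly stretched at the saddle point and N5-C8 to be fairly short, for a late saddle point of ion-pair character.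

Now the calculation. The origin of both geometries and energies is a neural network potential, OrbMol v2. For everything below, counting starts at the minimum at the start of the path, with gas-phase free energy (298 K and 1 atm, Grimme's treatment of low modes).

How high is the step? The climb comes out as a 19.2 kcal/mol barrier. The blind guess of 23.0 kcal/mol for the barrier was 3.8 kcal/mol too high. For the overall energy change, the closure has a reaction energy of -4.9 kcal/mol, from one end of the path to the other, where the products stay together as an ion pair. The path started from a single starting conformer.

Next, the two bonds. Here bond orders are Wiberg values, computed with GFN2-xTB. The saddle point shows an N5-C8 bond order of 0.28 at the saddle point beside a C8-Br4 bond order of 0.58. These bond orders put the saddle point earlier than the forecaster expected.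

Then the lengths, starting with the new bond. The optimised structures have an N5-C8 distance of 1.53 Å at the path's end and N5-C8 at 2.13 Å at the saddle point. The forecast of 2.05 Å for N5-C8 ended up 0.08 Å too short.

On the bromide side, the computed geometries show C8-Br4 measuring 1.96 Å at the reactant end and C8-Br4 at 2.44 Å at the transition state. The forecast of 2.60 Å for C8-Br4 ended up 0.16 Å too long. The potential approximates ωB97M-V in def2-TZVPD.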